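`COC(=O)[c:2]1[cH:5][cH:1]o[cH:9]1.C[N:4]=[O:7]`

Start with the ring of atoms in which the bonds change: C9, C2, C5 and C1 of the furan `COC(=O)[c:2]1[cH:5][cH:1]o[cH:9]1`, and N4 and O7 of the nitroso compound `C[N:4]=[O:7]`. At the saddle point these reacting atoms close a ring of six, and the approach is endo. What do the drawn structures tell you? C9-N4 forms and C1-O7 forms, which ties the two molecules into the bicyclic product `COC(=O)[C:2]1=[CH:5][C@@H:1]2O[C@H:9]1[N:4](C)[O:7]2`. Inside the furan, C9-C2 drops to a single bond, C5-C1 drops to a single bond, and C2-C5 rises to a double bond. N4-O7 drops to a single bond. The methyl ester group stays on C2 throughout, and the ring oxygen of the furan ends up as the bridge between C1 and C9.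

Where do the geometries come from? The saddle point and the minima on both sides were optimised at B3LYP-D3(BJ)/def2-SVP; every other level you will hear about is a single point on those structures. Before any energy, fix the convention: barriers are counted from the separated molecules; unless something else is named they are given in electronic energy, in the gas phase, at B3LYP-D3(BJ)/def2-SVP.

Now the open questions. How high is the barrier, and how far does that number depend on the level named beside it?

Take the shifts before the barriers, one level after another. You begin with the two levels that share a name: going from B3LYP-D3(BJ)/def2-SVP to PBE0-D3(BJ)/def2-SVP//B3LYP-D3(BJ)/def2-SVP, in electronic energy in the gas phase, lowers the barrier, counted from the separated molecules, by 3.6 kcal/mol. With the other basis set, going from B3LYP-D3(BJ)/def2-SVP to PBE0-D3(BJ)/def2-TZVP//B3LYP-D3(BJ)/def2-SVP, in electronic energy in the gas phase, moves the barrier, counted from the separated molecules, by 0.1 kcal/mol, which counts as about the same. Then comes a second pair, where going from B3LYP-D3(BJ)/def2-SVP to ωB97X-D/def2-SVP//B3LYP-D3(BJ)/def2-SVP, in electronic energy in the gas phase, raises the barrier, counted from the separated molecules, by 3.4 kcal/mol. For its partner, going from B3LYP-D3(BJ)/def2-SVP to ωB97X-D/6-311+G(d,p)//B3LYP-D3(BJ)/def2-SVP, in electronic energy in the gas phase, raises the barrier, counted from the separated molecules, by 5.9 kcal/mol. One level remains, and going from B3LYP-D3(BJ)/def2-SVP to M06-2X/def2-TZVP//B3LYP-D3(BJ)/def2-SVP, in electronic energy in the gas phase, raises the barrier, counted from the separated molecules, by 7.1 kcal/mol.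

And the barriers themselves? At the geometry's own level the calculation finds a barrier in electronic energy above the separated molecules at B3LYP-D3(BJ)/def2-SVP in the gas phase that comes to 11.4 kcal/mol. The single points then yield a barrier in electronic energy above the separated molecules at PBE0-D3(BJ)/def2-SVP//B3LYP-D3(BJ)/def2-SVP in the gas phase that comes to 7.8 kcal/mol. Beside it stands a barrier in electronic energy above the separated molecules at PBE0-D3(BJ)/def2-TZVP//B3LYP-D3(BJ)/def2-SVP in the gas phase that comes to 11.4 kcal/mol. The next pair opens with a barrier in electronic energy above the separated molecules at ωB97X-D/def2-SVP//B3LYP-D3(BJ)/def2-SVP in the gas phase that comes to 14.8 kcal/mol. Its partner comes out with a barrier in electronic energy above the separated molecules at ωB97X-D/6-311+G(d,p)//B3LYP-D3(BJ)/def2-SVP in the gas phase that comes to 17.4 kcal/mol. The list of levels closes with a barrier in electronic energy above the separated molecules at M06-2X/def2-TZVP//B3LYP-D3(BJ)/def2-SVP in the gas phase that comes to 18.6 kcal/mol.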